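What could the forecaster see, and what could it not? It had no number from any calculation. It did have the structures and the bonds that change: `c1(cc(OC)ccc1)-c1ccc2c(N)c(sc2n1)[C:1]([O-:2])=O.[Cl:6][CH2:4]C(=O)NC>>Nc1c2ccc(-c3cc(OC)ccc3)nc2sc1[C:1]([O:2][CH2:4]C(NC)=O)=O.[Cl-:6]`. On the left, the substrate carries a carboxylate in which C1 bears the charged oxygen O2, and the chloroacetamide has a methylene carbon C4 bonded to Cl6 and to the amide carbonyl carbon. On the right, O2 is bonded to C4 and chloride is a separate ion. O2-C4 forms and C4-Cl6 breaks. The step is a displacement of halide from an alkyl halide by a carboxylate.

How high should the barrier be, and how long should the two changing bonds be at the transition state? The forecaster judged the carboxylate to be a nucleophile of no special strength, with its charge spread over two oxygens. Ion-dipole attraction should bring the electronic energy of the transition state close to that of the separated partners. The forecaster reasoned that joining two species into one would cost free energy, and that this cost would dominate the barrier. The forecaster pictured an early but fairly central transition state. C4-Cl6 should be stretched there, and O2-C4 should be long. The forecaster concluded with one figure for the barrier and one for each of these two lengths.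

Now for what can test this. A neural network potential named OrbMol v2 produced both geometries and energies. Here counting starts at the separate molecules, in gas-phase free energy (low modes treated after Grimme, 1 atm and 298 K), unless said otherwise.

How high is the step, then? The calculation arrives at an 18.4 kcal/mol barrier, and the blind guess of 15.0 kcal/mol for the barrier turned out 3.4 kcal/mol too low. For the balance of the step, the computed result is a reaction energy that comes to 7.3 kcal/mol between the separate, relaxed molecules of the two sides. The path was followed from a single starting conformer.

What holds the transition state together? GFN2-xTB gave both the charges and the Wiberg bond orders. That structure has a bond order of 0.43 for O2-C4 in the transition state, a bond order of 0.39 for C4-Cl6 and a bond order of 1.36 for C1-O2. And how is charge shared between the partners? The substrate has given up charge at the saddle point, and the chloroacetamide has taken up charge at the transition state.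

Only the lengths are left to check. What does O2-C4 measure? The product has O2-C4 at 1.43 Å at the end of the path. The calculation sets against this O2-C4 at 1.90 Å in the transition structure, and the forecast of 1.98 Å for O2-C4 ended up 0.08 Å too long.

And the bond to chlorine? The reactant has C4-Cl6 measuring 1.79 Å at the reactant end. Against that stands C4-Cl6 at 2.37 Å in the transition structure. The guess of 2.17 Å for C4-Cl6 came out 0.20 Å too short. The potential approximates ωB97M-V/def2-TZVPD. In a polar solvent, which stabilises the halide ion, such an alkylation as a rule runs downhill; the uphill reaction energy holds for the gas phase.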